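Question: how high is the barrier for the addition of `CC(C)[C:9]#[N+:3][O-:4]` to `[CH2:6]=[CH:7]SC`, and what does the transition state look like?

The forecaster thought at once of a ring closure in one go. It reasoned that the oxygen end and the carbon end of the three-atom unit would add across the double bond of the other molecule. The drawn structures show the frame of this: C9-C6 forms and O4-C7 forms, and the product `CS[C@H:7]1[CH2:6][C:9](C(C)C)=[N:3][O:4]1` holds a ring of five atoms. The methylthio group stands on C7 and the isopropyl group on C9.

The forecaster argued that sulfur would push electron density into the double bond, so that C6 should be the nucleophilic end of it. It pictured C9 as the electrophilic counterpart, and it expected these two atoms to meet first and to have the more developed bond at the saddle point. The closure of oxygen onto C7 should come later in the forecaster's view, so that this contact was expected to stay the longer of the two. The isopropyl group was thought to slow the reaction slightly. The forecaster reasoned that the sulfur-bearing alkene should narrow the frontier gap somewhat, and it expected a moderate barrier from that. The forecaster judged the reaction to be strongly exergonic. From this and from the moderate barrier it concluded that the saddle point should come early.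

Now the calculation. For the names, partner A is `CC(C)[C:9]#[N+:3][O-:4]`, which bears N3, O4 and C9, and partner B is `[CH2:6]=[CH:7]SC`, which bears C6 and C7. The geometry comes before any energy. The optimised saddle point has C9-C6 measuring 2.15 Å at the transition state, against C9-C6 measuring 1.51 Å at the product end of the path. On this carbon-carbon contact, the blind forecast of 2.17 Å for C9-C6 at the transition state came out 0.02 Å too long, which counts as a hit. The second contact of the ring shows O4-C7 measuring 2.52 Å, and the finished ring has O4-C7 measuring 1.43 Å at the product end of the path. The blind forecast of 2.42 Å for O4-C7 at the transition state came out 0.10 Å too short, which counts as a hit.

The motion across the saddle point is characterised by a single imaginary frequency of 378i cm-1. Within that mode, of the stretching of the two forming bonds in the imaginary mode, C9-C6 makes up 74%.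

How far have the bonds changed at this geometry? A word on terms is needed: by bond order is meant the Wiberg bond order in the IAO basis, by charge the IAO charge, at B3LYP-D3(BJ)/def2-SVP. Counted in this way, C9-C6 has covered 32% of the way to its product bond order at the transition state, and O4-C7 has covered 18% of the way to its product bond order. For the pair as a whole, the two forming bonds have made 25% of their change in bond order on average. Where the saddle point lies on the path: the blind forecast that the transition state would be early holds: the saddle point is early.

What does it cost to bring the two molecules into this shape? Bending the three-atom unit is paid for by an electronic distortion energy of partner A of 17.0 kcal/mol at B3LYP-D3(BJ)/def2-SVP in the gas phase. The alkene contributes an electronic distortion energy of partner B of 3.5 kcal/mol at B3LYP-D3(BJ)/def2-SVP in the gas phase. Set against these is an electronic interaction energy of -15.1 kcal/mol between the two distorted partners at the transition state at B3LYP-D3(BJ)/def2-SVP in the gas phase.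

The energies of the whole step remain, and their convention is this: barriers are counted from the complex of the two partners; unless something else is named they are given in free energy (low modes after Grimme, 1 atm), in the gas phase, at PBE0-D3(BJ)/def2-TZVP//B3LYP-D3(BJ)/def2-SVP. The ring closure comes with a -36.0 kcal/mol reaction energy in free energy (low modes after Grimme, 1 atm) between the minima at the two ends of the path at PBE0-D3(BJ)/def2-TZVP//B3LYP-D3(BJ)/def2-SVP in the gas phase. The answer to the first part of the question is a barrier in free energy (low modes after Grimme, 1 atm) above the complex of the two partners at PBE0-D3(BJ)/def2-TZVP//B3LYP-D3(BJ)/def2-SVP in the gas phase that comes to 15.9 kcal/mol. As to the height, the blind forecast of 20.0 kcal/mol for the barrier in free energy (low modes after Grimme, 1 atm) above the complex of the two partners at PBE0-D3(BJ)/def2-TZVP//B3LYP-D3(BJ)/def2-SVP in the gas phase came out 4.1 kcal/mol too high.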